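Exam question: for the step `COC(OC)[C@:1]1(F)[CH:7]=[CH:5][C:2]1=O>>COC(OC)/[C:1](F)=[CH:7]\[CH:5]=[C:2]=O`, what does each level of theory in the calculation give for the barrier, on one set of optimised structures?

C2-C1 has to be broken, and no new link between two atoms has to be made. C2-C5 rises to a double bond, C7-C1 rises to a double bond, and C5-C7 drops to a single bond. The four ring atoms as drawn are C1, C7, C5 and C2. C1 bears the fluorine and the dimethoxymethyl group, C2 bears the carbonyl oxygen, and C5 and C7 each bear one hydrogen. With C2-C1 gone, the ring is an open chain running from C1 through C7 and C5 to C2, and C2 ends with double bonds to both C5 and its oxygen. As drawn, from left to right, this step is an electrocyclic ring opening of a cyclobutenone to a vinylketene.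

The saddle point of this step and the minima on both sides were optimised at B3LYP-D3(BJ)/def2-SVP, the geometry's own level. Every other level is a single point on those structures. Three questions stand open. What does going from the geometry's own level to each of the others do to the barrier? How high is the barrier at each level? And what is the reaction energy at each?

Energies are given in electronic energy at B3LYP-D3(BJ)/def2-SVP in the gas phase, unless something else is named, and a barrier is counted from the reactant at its lowest located minimum. Start with the shifts, one level at a time. First comes the level with another basis set. Set against B3LYP-D3(BJ)/def2-SVP, B3LYP-D3(BJ)/6-31G(d)//B3LYP-D3(BJ)/def2-SVP moves the barrier, counted from the reactant at its lowest located minimum, by 0.1 kcal/mol, which counts as about the same, both in electronic energy in the gas phase. The next level keeps that basis set and drops the correction term from its name. Set against B3LYP-D3(BJ)/def2-SVP, B3LYP/6-31G(d)//B3LYP-D3(BJ)/def2-SVP raises the barrier, counted from the reactant at its lowest located minimum, by 1.3 kcal/mol, both in electronic energy in the gas phase. The last level brings a different functional and a different basis set. Set against B3LYP-D3(BJ)/def2-SVP, ωB97M-V/def2-TZVP//B3LYP-D3(BJ)/def2-SVP raises the barrier, counted from the reactant at its lowest located minimum, by 3.7 kcal/mol, both in electronic energy in the gas phase.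

Now the barriers themselves, in the same order of levels, starting from the geometry's own. The step carries a barrier in electronic energy above the reactant at its lowest located minimum at B3LYP-D3(BJ)/def2-SVP in the gas phase that comes to 24.3 kcal/mol. With the basis set changed, the step has a barrier in electronic energy above the reactant at its lowest located minimum at B3LYP-D3(BJ)/6-31G(d)//B3LYP-D3(BJ)/def2-SVP in the gas phase that comes to 24.1 kcal/mol. The second of the three levels gives a barrier in electronic energy above the reactant at its lowest located minimum at B3LYP/6-31G(d)//B3LYP-D3(BJ)/def2-SVP in the gas phase that comes to 25.6 kcal/mol. The last of the three levels gives a barrier in electronic energy above the reactant at its lowest located minimum at ωB97M-V/def2-TZVP//B3LYP-D3(BJ)/def2-SVP in the gas phase that comes to 28.0 kcal/mol.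

The two ends of the step remain: the ring `COC(OC)[C@]1(F)C=CC1=O` and the open chain `COC(OC)/C(F)=C\C=C=O`. Between them the geometry's own level has a reaction energy of -7.6 kcal/mol in electronic energy between the separate, relaxed molecules of the two sides at B3LYP-D3(BJ)/def2-SVP in the gas phase. With the basis set changed, the step shows a reaction energy of -5.6 kcal/mol in electronic energy between the separate, relaxed molecules of the two sides at B3LYP-D3(BJ)/6-31G(d)//B3LYP-D3(BJ)/def2-SVP in the gas phase. The second of the three levels gives a reaction energy of -4.4 kcal/mol in electronic energy between the separate, relaxed molecules of the two sides at B3LYP/6-31G(d)//B3LYP-D3(BJ)/def2-SVP in the gas phase. The last of the three levels gives a reaction energy of -2.5 kcal/mol in electronic energy between the separate, relaxed molecules of the two sides at ωB97M-V/def2-TZVP//B3LYP-D3(BJ)/def2-SVP in the gas phase.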